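`COC(=O)[C:3]1=[C:9](C(F)F)[CH2:8][C:7](=O)[O:4][CH2:1]1`

A methyl ester group on C3 and a difluoromethyl group on C9 sit on the two carbons of the ring double bond of the reactant in `COC(=O)[C:3]1=[C:9](C(F)F)[CH2:8][C:7](=O)[O:4][CH2:1]1>>COC(=O)[C:3]([C:9](C(F)F)=[CH2:8])=[CH2:1].O=[C:7]=[O:4]`. The step drawn here, read from left to right, is a retro-hetero-Diels-Alder loss of carbon dioxide from a 3,6-dihydro-2-pyranone to a diene.

The reactant `COC(=O)[C:3]1=[C:9](C(F)F)[CH2:8][C:7](=O)[O:4][CH2:1]1` has a six-membered ring of five carbons and one oxygen, running C3, C9, C8, C7, O4, C1 and back to C3. C3 and C9 carry the ring double bond and no hydrogen. C8 is a methylene group between C9 and C7. C7 is the carbonyl carbon of the ring: it bears an oxygen outside the ring and is joined to the ring oxygen O4. C1 is the other methylene group, and it links O4 to C3. Each of the two methylene carbons therefore has one bond to a neighbour that leaves the ring in this step. C8-C7 breaks, and this parts C8 from the carbonyl carbon. C1-O4 breaks, and this parts C1 from the ring oxygen. No hydrogen changes its carbon. O4-C7 rises to a double bond, and C7 departs with both oxygens as carbon dioxide, `O=C=O`. C8-C9 rises to a double bond, and C3-C1 rises to a double bond. C9-C3 drops to a single bond. The open-chain diene `[CH2:1]=[C:3]([C:9](=[CH2:8])C(F)F)C(=O)OC` thus has two new double bonds, each ending in a methylene carbon, C1 and C8, and the single bond C9-C3 links them. C3 now bears the ester group and C9 the difluoromethyl group, each on a carbon of the diene.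

Both barriers are electronic energies in the gas phase, counted from the reactant at its lowest located minimum, on geometries from B3LYP-D3(BJ)/def2-SVP. This step's barrier is 43.7 kcal/mol at B3LYP/def2-SVP and 42.6 kcal/mol at B3LYP-D3(BJ)/def2-SVP: it moves by -1.1 kcal/mol. The class's own record, 476 steps computed alike: a median move of -1.0 kcal/mol, eight of ten from -1.7 kcal/mol to -0.1 kcal/mol: this step lies inside that span. In eight of ten or more of these steps the class's median, added to the barrier at B3LYP/def2-SVP, gave the barrier at B3LYP-D3(BJ)/def2-SVP to within 0.9 kcal/mol: on a next step of the class computed alike allow for that much. Held against this step: the sum, 42.7 kcal/mol, lies 0.1 kcal/mol from the barrier at B3LYP-D3(BJ)/def2-SVP, 42.6 kcal/mol: inside the allowance.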